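What barrier and what lengths of the two changing bonds at the transition state belong to the step `C([N:4](CCNC(c1ccccc1)=O)[C@]12CC[C@](C(OC)=O)(CC1)CC2)CC[CH2:6][Br:3]>>C1C[C@]2(C(OC)=O)CC[C@]1(CC2)[N+:4]1([CH2:6]CCC1)CCNC(c1ccccc1)=O.[Br-:3]`?

The forecaster reasoned from these structures that a neutral molecule would have to become a separated ion pair with nothing around it to stabilise the charge. It expected a late transition state because the departing bromide would have to carry much of a negative charge, with only electrostatic attraction to the developing ammonium centre to keep it near. The forecaster thought the tether of four carbons would suit ring closure, but it expected the five-membered geometry to bend the angle at C6 from straight and to cost a little energy. The forecaster judged the benzamide side chain on N4 to be the main helper, since its amide hydrogen could reach the departing bromide. It expected this to lower the barrier noticeably, but it expected only a partial gain since the reactant might already enjoy some contacts of that kind. The forecaster concluded with an estimate for the barrier, and it expected the lengths of C6-Br3 and N4-C6 at the saddle to reflect that ion-pair-like character, with C6-Br3 greatly stretched.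

As drawn, the step is a displacement of bromide by an amine of the same chain, which closes a ring. In the reactant N4 bears three carbon groups: a bridgehead carbon of the ester-bearing cage, a four-carbon chain ending in C6 with Br3 on it, and a two-carbon chain carrying the benzamide. The N4-C6 bond forms and the C6-Br3 bond breaks. The organic product is a cation with a five-membered ring, and bromide is the second product.

A neural network potential named OrbMol v2 gave coordinates and energies. Throughout, the measure is gas-phase electronic energy, from the minimum on the reactant side, save where noted. Over the whole step the computation shows a -6.4 kcal/mol reaction energy from start to end of the path, with the products still together as an ion pair. The step itself has a barrier that comes to 25.2 kcal/mol. The blind forecast of 22.0 kcal/mol for the barrier lies 3.2 kcal/mol under the calculated value. The path was traced from one starting conformer.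

Now the two bonds. Here GFN2-xTB yielded the bond orders, of Wiberg's kind. The saddle point shows an N4-C6 bond order of 0.33 in the transition state and a C6-Br3 bond order of 0.55. The product has N4-C6 of length 1.53 Å in the path's last minimum. The computed saddle point shows N4-C6 at 2.05 Å in the transition structure. The guess of 2.12 Å for N4-C6 is 0.07 Å longer than the calculated value. On the bond to bromine, the reactant has C6-Br3 of length 1.95 Å at the reactant end of the path. The saddle point has a C6-Br3 separation of 2.50 Å at the saddle. The forecast of 2.55 Å for C6-Br3 is 0.05 Å longer than the calculated value. The potential stands in for ωB97M-V/def2-TZVPD.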